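`C[c:2]1[n:5][cH:1][cH:8][n:10][n:7]1.COC[C:3](C)=[CH2:9]>>COC[C@:3]1(C)[C@H:8]2[CH:1]=[N:5][C@:2](C)([N:7]=[N:10]2)[CH2:9]1`

`C[c:2]1[n:5][cH:1][cH:8][n:10][n:7]1.C[C:3](C)=[CH2:9]>>C[C@:2]12[N:5]=[CH:1][C@H:8]([N:10]=[N:7]1)[C:3](C)(C)[CH2:9]2`

One class holds both reactions shown: taken from left to right as drawn, either one is a Diels-Alder reaction of an azine with an alkene or allene.

One swap between the two, on C3: the methoxymethyl member has a methoxymethyl group there, the methyl member a methyl group. Left-hand side of each: two molecules. One is the azine, a six-membered ring running C2, N5, C1, C8, N10, N7, with a methyl group on C2. The other is an alkene whose terminal methylene carbon C9 is double-bonded to C3; C3 also carries a methyl group and the swapped group. Right-hand side of each: one molecule, a bridged bicycle with C2 and C8 as bridgeheads, linked by three two-atom bridges: C9 and C3, N7 and N10, N5 and C1. New on the right: the bonds C2-C9 and C8-C3. No bond is gone outright. C9-C3 drops to a single bond. N7-N10 rises to a double bond. N5-C1 rises to a double bond. C2-N7, N10-C8, C2-N5 and C1-C8 each drop to a single bond. The swapped group sits directly on C3 on both sides, an atom whose bonds change: on the left C3 is the alkene carbon, on the right a ring carbon bonded to C8 and C9. In the methoxymethyl member the group's methylene carbon is the atom on C3, with the oxygen one atom beyond.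

One definition serves both members: right-hand side less left-hand side, taken between the separate, relaxed molecules of the two sides; structures are not part of the comparison: reactants and products are those of B3LYP-D3(BJ)/def2-SVP, and so are the harmonic frequencies; reaction energies are ranked with their signs, the more negative being the lower, and not ranked at 1.0 kcal/mol or less apart; the level B3LYP-D3(BJ)/def2-SVP and the gas phase are common to the four reaction energies; each free energy is that of ideal gases at 1 atm and 298.15 K; two molecules end as one in both reactions: translation and rotation are given up for vibration, a loss of entropy that the free energy counts and the electronic energy does not.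

In electronic energy the reaction energy of the methoxymethyl member is -14.6 kcal/mol and that of the methyl member -12.5 kcal/mol: a difference of 2.1 kcal/mol, and the methoxymethyl member lies lower.

The methoxymethyl member's reaction energy in free energy amounts to 4.5 kcal/mol, the methyl member's to 6.3 kcal/mol: a difference of 1.8 kcal/mol, and the methoxymethyl member lies lower.

Subtracting the methoxymethyl member's reaction energy from the methyl member's gives the energy of a formal exchange: the methyl member's reaction forwards, the methoxymethyl member's backwards.

The shifts from electronic energy to free energy are +19.1 kcal/mol (the methoxymethyl member) and +18.8 kcal/mol (the methyl member); the difference was +2.1 kcal/mol and becomes +1.8 kcal/mol: a change of 0.3 kcal/mol.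

For 319 counted pairs from 277 reactions of the class, the median sizes are 18.9 kcal/mol for the shift of a reaction energy and 0.6 kcal/mol for the change of a difference; in eight pairs out of ten the change stays at 1.1 kcal/mol or less; ranking is possible in electronic energy for 233 pairs: in free energy the ranking comes out the same in 213, opposite in none, too close to call in 20; this pair was itself counted for the class.

Looking ahead to the next pair of this class, carry the difference in electronic energy over unchanged; eight times out of ten the difference in free energy lies within 1.1 kcal/mol of that; in 213 of the 233 ranked pairs the lower member stays the same; one reaction energy alone shifts by 18.9 kcal/mol in the median, at least double the 0.6 kcal/mol of a difference; whether the harmonic treatment is right in itself, these counts do not say.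

In this pair the difference changes by 0.3 kcal/mol, within the rule's 1.1 kcal/mol; in electronic energy as in free energy, the lower reaction energy belongs to the methoxymethyl member.

How often such an estimate holds was counted on some computed cases of the class; for further cases it may hold less often.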